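`C[CH3:9].O=[N:3][NH:2]O`

Four atoms make up the ring in which everything happens here: C9, H9, N2 and N3. Ethane, `C[CH3:9]`, brings C9 and the hydrogen H9 that it carries. The other partner, `O=[N:3][NH:2]O`, brings the two nitrogens: N3 is the nitroso nitrogen, double-bonded to oxygen, and N2 is its neighbour, which carries a hydrogen and a hydroxyl group. With labels the whole change is `C[CH3:9].O=[N:3][NH:2]O>>C[CH2:9][N:3]=O.O[NH2:2]`.

Reading the drawn structures, two bonds break and two form. C9-H9 breaks and N2-N3 breaks. H9-N2 forms, which gives hydroxylamine, `NO`. C9-N3 forms, which gives nitrosoethane, `CCN=O`. In effect the ethyl group and its hydrogen are shared out between the two nitrogens.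

For somebody who wants to know whether an unactivated alkane can be nitrosated in this way, the questions are plain. How high is the climb? Where on the path does the top lie? Does the hydrogen leave carbon and arrive at nitrogen in one motion, or does it spend time bound to neither atom? And how does the ring of four atoms look at the middle and at the end of the path?

Two conventions are needed for what comes next. On energies, barriers are counted from the complex of the two partners; unless something else is named they are given in electronic energy, in the gas phase, at B3LYP-D3(BJ)/def2-SVP. On bonding, bond orders are Wiberg bond orders in the IAO basis.

Start in the middle of the path and look at all four sides of the ring, above all at where H9 stands between C9 and N2. In the calculation, at 50% of the stretch of the path in which the bonds change the electronic energy at B3LYP-D3(BJ)/def2-SVP in the gas phase is 60.3 kcal/mol above the complex of the two partners, with H9-N2 at 1.52 Å (bond order 0.18), C9-N3 at 2.23 Å (0.20), C9-H9 at 1.19 Å (0.64), N2-N3 at 2.09 Å (0.55).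

The top is the next thing to locate, and the transition state comes at 54% of the stretch of the path in which the bonds change. The energy there is the number a synthetic chemist asks for: the path itself has a barrier in electronic energy above the complex of the two partners at B3LYP-D3(BJ)/def2-SVP in the gas phase that comes to 67.1 kcal/mol. A single-point energy on the same geometry yields a barrier in electronic energy above the complex of the two partners at ωB97M-V/def2-TZVP//B3LYP-D3(BJ)/def2-SVP in the gas phase that comes to 76.9 kcal/mol.

Beyond the top, the thing to watch is the carbon-nitrogen contact that makes the nitroso product, and the distance between the two nitrogens as the fragments part. At the product end, at 100% of the stretch of the path in which the bonds change the electronic energy at B3LYP-D3(BJ)/def2-SVP in the gas phase is 24.8 kcal/mol above the complex of the two partners, with H9-N2 at 1.01 Å (bond order 0.90), C9-N3 at 1.69 Å (0.87), C9-H9 at 2.06 Å (0.01), N2-N3 at 2.58 Å (0.05).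

That leaves the question about the hydrogen and its two partners, and the computed path settles it: along the path C9-H9 and H9-N2 change together.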